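Note to self, drawing first: `COC(=O)C[N:4]=[N+:6]=[N-:2].CO[C:5](C)=[CH2:1]>>COC(=O)C[N:4]1[N:6]=[N:2][C@@:5](C)(OC)[CH2:1]1`. N4 carries a methylene group linked to a methyl ester group. N6 is the central nitrogen and N2 the bare terminal one. On the alkene, C5 bears a methyl group and a methoxy group, and C1 is a plain methylene end. Two bonds form, N4-C1 and N2-C5. C1-C5 drops to a single bond, and N4-N6 drops to a single bond too. The product has a five-membered ring.

The step drawn here, read from left to right, is a 1,3-dipolar cycloaddition of an azide to an alkene.

What should the structures alone suggest? The forecaster reasoned that the methoxy group pushes density onto C1. It reasoned that the azide is a moderately electrophilic dipole with N2 as its electron-poor end. The forecaster judged the drawn pairing, C1 on N4 and C5 on N2, to be the weaker orbital match. It thought C5 the more encumbered terminus. The forecaster expected a barrier above that of an azide adding to a plain alkene. For the overall energy, the forecaster reasoned that two pi bonds are traded for two sigma bonds. The two groups on C5 and the azide's lost stabilisation should offset a part of that gain. The step should still run clearly downhill.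

Now the energies, one kind at a time. What follows is electronic energy at ωB97M-V/def2-TZVP on geometries from B3LYP-D3(BJ)/def2-SVP in the gas phase, with each barrier counted from the separated molecules, wherever nothing else is named.

The starting figure for the saddle point is a 25.0 kcal/mol barrier in electronic energy above the separated molecules at ωB97M-V/def2-TZVP//B3LYP-D3(BJ)/def2-SVP in the gas phase. The blind forecast of 24.0 kcal/mol for the barrier in electronic energy above the separated molecules at ωB97M-V/def2-TZVP//B3LYP-D3(BJ)/def2-SVP in the gas phase was 1.0 kcal/mol too low, which counts as a hit.

Next in line is a 25.8 kcal/mol barrier in electronic energy with zero-point energy above the separated molecules at ωB97M-V/def2-TZVP//B3LYP-D3(BJ)/def2-SVP in the gas phase. At B3LYP-D3(BJ)/def2-SVP in the gas phase, electronic energy with zero-point energy in place of electronic energy moves the barrier, counted from the separated molecules, by 0.8 kcal/mol: the two values count as about the same.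

Enthalpy sits at a 25.3 kcal/mol barrier in enthalpy above the separated molecules at ωB97M-V/def2-TZVP//B3LYP-D3(BJ)/def2-SVP in the gas phase. At B3LYP-D3(BJ)/def2-SVP in the gas phase, enthalpy in place of electronic energy moves the barrier, counted from the separated molecules, by 0.3 kcal/mol: the two values count as about the same.

The free energy of activation is the free-energy gap between the transition state and the reactants, the quantity that enters a rate constant. The first such figure is a 38.6 kcal/mol barrier in free energy (harmonic, 1 atm) above the separated molecules at ωB97M-V/def2-TZVP//B3LYP-D3(BJ)/def2-SVP in the gas phase. At B3LYP-D3(BJ)/def2-SVP in the gas phase, free energy (harmonic, 1 atm) in place of electronic energy raises the barrier, counted from the separated molecules, by 13.6 kcal/mol.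

Changing the treatment of the low modes gives a 39.4 kcal/mol barrier in free energy (low modes after Grimme, 1 atm) above the separated molecules at ωB97M-V/def2-TZVP//B3LYP-D3(BJ)/def2-SVP in the gas phase.

Switching the standard state, the harmonic figure becomes a 36.7 kcal/mol barrier in free energy (harmonic, 1 M) above the separated molecules at ωB97M-V/def2-TZVP//B3LYP-D3(BJ)/def2-SVP in the gas phase. Its low-mode counterpart is a 37.5 kcal/mol barrier in free energy (low modes after Grimme, 1 M) above the separated molecules at ωB97M-V/def2-TZVP//B3LYP-D3(BJ)/def2-SVP in the gas phase.

Last, where the step leads. The path closes with a reaction energy that comes to -27.0 kcal/mol in electronic energy between the minima at the two ends of the path at ωB97M-V/def2-TZVP//B3LYP-D3(BJ)/def2-SVP in the gas phase. The geometry method gives a reaction energy that comes to -22.6 kcal/mol in electronic energy between the minima at the two ends of the path at B3LYP-D3(BJ)/def2-SVP in the gas phase. The two sides show a reaction energy that comes to -30.7 kcal/mol in electronic energy between the separate, relaxed molecules of the two sides at ωB97M-V/def2-TZVP//B3LYP-D3(BJ)/def2-SVP in the gas phase. The blind forecast of -30.0 kcal/mol for the reaction energy in electronic energy between the separate, relaxed molecules of the two sides at ωB97M-V/def2-TZVP//B3LYP-D3(BJ)/def2-SVP in the gas phase was 0.7 kcal/mol too high, which counts as a hit.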